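The labels in `COC(=O)[c:3]1c(=O)o[cH:8][cH:6][cH:1]1.C[C:9](Cl)=[CH2:5]>>COC(=O)[C@:3]12C(=O)O[C@H:8]([CH:6]=[CH:1]1)[CH2:5][C@:9]2(C)Cl` are enough to show which groups sit on the reacting atoms. The ring of `COC(=O)[c:3]1[cH:1][cH:6][cH:8]oc1=O` has six atoms, one of them oxygen. C3 carries the ester group and stands next to the lactone carbonyl carbon, while C8 stands next to the ring oxygen. In `[CH2:5]=[C:9](C)Cl`, C9 bears a chlorine and a methyl group, and C5 is a methylene end. Two bonds form, C3-C9 and C8-C5, and C9 and C5 become a two-carbon bridge between C3 and C8. In the drawing of the product, C1-C6 rises to a double bond, while C3-C1 and C6-C8 drop to single bonds and C9-C5 drops to a single bond.

The step drawn here, read from left to right, is a Diels-Alder reaction of a 2-pyrone with an alkene.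

From these structures one would expect the ring to act as the acceptor. The forecaster reasoned that the two carbonyl groups would pull density out of the ring. It reasoned that the methyl group and chlorine on C9 would stabilise positive character there and leave C5 as the nucleophilic end. C8 should be the electrophilic end of the ring, at the far end of the conjugated path from the lactone carbonyl. On that reading C8-C5 should change ahead of C3-C9. The forecaster argued that bringing C3 and C9 together would be the costlier part, since C3 would turn quaternary and C9 would bear both methyl and chlorine. The forecaster expected a single barrier with no intermediate, since a partial C8-C5 bond alone should give no stable species. The saddle point should lie about midway, so the transition state would be central. The forecaster reasoned that the ester group should lower the barrier, while the lost ring conjugation and the C3-C9 end should keep it up.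

For the energies below, barriers are counted from the complex of the two partners; unless something else is named they are given in electronic energy, in the gas phase, at B3LYP-D3(BJ)/def2-SVP. For the bonds, by bond order is meant the Wiberg bond order in the IAO basis. The pairs to watch are C3 with C9 and C8 with C5: 24% into the stretch of the path in which the bonds change, the electronic energy at B3LYP-D3(BJ)/def2-SVP in the gas phase stands at 21.2 kcal/mol above the complex of the two partners; C3-C9 is 2.73 Å long (bond order 0.11), C8-C5 is 2.14 Å long (0.28).

Where does the transition state lie? The transition state lies at 37% of the stretch of the path in which the bonds change. The blind forecast that the transition state would be central does not hold: judged by how far the bond changes have come at the transition state, 39% on average (under 40% early, over 60% late), the transition state is early; the per cent of the stretch says where it lies on the way, which is another measure.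

The height of the barrier comes next, and the calculation finds a barrier in electronic energy above the complex of the two partners at ωB97M-V/def2-TZVP//B3LYP-D3(BJ)/def2-SVP in the gas phase that comes to 28.0 kcal/mol. Beside it stands a barrier in electronic energy above the complex of the two partners at B3LYP-D3(BJ)/def2-SVP in the gas phase that comes to 24.7 kcal/mol. The blind forecast of 22.0 kcal/mol for the barrier in electronic energy above the complex of the two partners at B3LYP-D3(BJ)/def2-SVP in the gas phase lies 2.7 kcal/mol under the calculated value.

Do C8-C5 and C3-C9 change together or one after the other? C8-C5 reaches half of its change at 35% of the stretch of the path in which the bonds change, and C3-C9 reaches half of its change at 61% of that stretch. On the sequence of the two bonds, the blind forecast that C8-C5 would change before C3-C9 along the path holds: along the path C3-C9 lags behind C8-C5. For the shape of the profile, the forecast that the path would run in one stage holds: the path runs in one stage.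

Then, at C3-C9 and C8-C5 again, 98% into the stretch of the path in which the bonds change, the electronic energy at B3LYP-D3(BJ)/def2-SVP in the gas phase stands at 3.6 kcal/mol below the complex of the two partners; C3-C9 is 1.78 Å long (bond order 0.83), C8-C5 is 1.54 Å long (0.97).

At 98% of that stretch the path is not yet at its end: the energy there lies 9.3 kcal/mol above the minimum at the product end of the path. The step carries a reaction energy of -12.9 kcal/mol in electronic energy between the minima at the two ends of the path at B3LYP-D3(BJ)/def2-SVP in the gas phase. B3LYP-D3(BJ)/def2-SVP puts this step's reaction energy too high: on the same geometries ωB97M-V/def2-TZVP gives -20.4 kcal/mol.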